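Start with the bonds of `COC(=O)[C:4]1=[C:5](C2CC2)[C@H:9]2CC[C@@H:7]1[C:2]2=[O:1]>>COC(=O)[C:4]1=[CH:7]CC[CH:9]=[C:5]1C1CC1.[C-:2]#[O+:1]`. C9-C2 breaks and C7-C2 breaks, and these two bonds are all that ties the carbonyl carbon C2 to the six-membered ring, which carries the ester group on C4 and the cyclopropyl group on C5. No pair of atoms unbonded on the left is bonded on the right. C9-C5 rises to a double bond, C4-C7 rises to a double bond, and C5-C4 drops to a single bond. C2-O1, drawn double on the left, is drawn triple on the right. The step drawn here, read from left to right, is a cheletropic loss of carbon monoxide from a cyclic ketone to a diene.

What has to be known next is where the structures come from. The saddle point and the minima on both sides were optimised at B3LYP-D3(BJ)/def2-SVP, and each other level here is a single point on those structures. How high does the saddle point stand above the reactant? What number does each single point put on it? And what separates the two sides of the reaction?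

Energies are given in electronic energy at B3LYP-D3(BJ)/def2-SVP in the gas phase, unless something else is named, and a barrier is counted from the reactant at its lowest located minimum. The calculation gives a 38.2 kcal/mol barrier in electronic energy above the reactant at its lowest located minimum at B3LYP-D3(BJ)/def2-SVP in the gas phase. Now the single points, one at a time. The first yields a 39.0 kcal/mol barrier in electronic energy above the reactant at its lowest located minimum at M06-2X/def2-TZVP//B3LYP-D3(BJ)/def2-SVP in the gas phase. The second, on these structures too, comes to a 46.5 kcal/mol barrier in electronic energy above the reactant at its lowest located minimum at ωB97X-D/def2-SVP//B3LYP-D3(BJ)/def2-SVP in the gas phase.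

Now the other end of the step, where the diene and carbon monoxide stand apart. Starting from the optimised minima, the calculation finds a reaction energy of 16.7 kcal/mol in electronic energy between the separate, relaxed molecules of the two sides at B3LYP-D3(BJ)/def2-SVP in the gas phase. The first single point has a reaction energy of 10.4 kcal/mol in electronic energy between the separate, relaxed molecules of the two sides at M06-2X/def2-TZVP//B3LYP-D3(BJ)/def2-SVP in the gas phase. The second has a reaction energy of 20.4 kcal/mol in electronic energy between the separate, relaxed molecules of the two sides at ωB97X-D/def2-SVP//B3LYP-D3(BJ)/def2-SVP in the gas phase.

A sceptic still wants each barrier set against the one from the geometry's own level, in the same order. How far does the first single point stand from it? In electronic energy in the gas phase, the change from B3LYP-D3(BJ)/def2-SVP to M06-2X/def2-TZVP//B3LYP-D3(BJ)/def2-SVP moves the barrier, counted from the reactant at its lowest located minimum, by 0.8 kcal/mol, which counts as about the same. And the second single point? In electronic energy in the gas phase, the change from B3LYP-D3(BJ)/def2-SVP to ωB97X-D/def2-SVP//B3LYP-D3(BJ)/def2-SVP raises the barrier, counted from the reactant at its lowest located minimum, by 8.3 kcal/mol.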